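The bonds at stake in `CC[C:8]([C+](F)[CH:9]=[CH2:6])=[CH2:2]>>CC[C:8]1=C(F)[CH+:9][CH2:6][CH2:2]1` are C6-C2, C6-C9 and C8-C2.

As drawn, from left to right, this step is a 4 pi electrocyclic ring closure of a pentadienyl cation.

What happens to each of these three bonds? C6-C2 forms between the two methylene ends, C2 and C6, which have no bond between them in the reactant. C6-C9 drops to a single bond, and C8-C2 drops to a single bond. No bond breaks outright, and no atom leaves.

What is the reactant? It is an open-chain cation with five carbons in a row: C2, C8, an unlabelled carbon, C9 and C6. The formal positive charge is drawn on the unlabelled middle carbon. On one side of that carbon, C8 is doubly bonded to C2; on the other side, C9 is doubly bonded to C6.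

What sits at the reacting atoms beyond this backbone? C8 bears an ethyl group, and the middle carbon bears the fluorine. C9 bears one hydrogen, while C2 and C6 bear two hydrogens each.

What does the product hold that is new? It holds a five-membered ring, closed by C6-C2 and made up of C2, C6, C9, the fluorine-bearing carbon and C8. A double bond now joins C8 to the fluorine-bearing carbon, and the formal positive charge is drawn on C9. C2 and C6 are now methylene groups of the ring.

Barriers from the reactant at its lowest located minimum, in electronic energy, in the gas phase, on geometries optimised at B3LYP-D3(BJ)/def2-SVP.

At B3LYP-D3(BJ)/def2-SVP this step's barrier is 13.3 kcal/mol, at B3LYP-D3(BJ)/def2-TZVP 12.3 kcal/mol: a move by -1.0 kcal/mol.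

In its class, 188 steps computed alike, the same change comes to 0.0 kcal/mol in the median and to between -0.8 kcal/mol and +0.4 kcal/mol in eight of ten: this step lies under the lower end of that span.

The class's median move, 0.0 kcal/mol, is small: what counts on a next step of this class computed alike is the allowance: the barrier at B3LYP-D3(BJ)/def2-SVP with the median added came within 0.8 kcal/mol of the barrier at B3LYP-D3(BJ)/def2-TZVP in eight of ten or more of these steps.

This step's own sum, 13.3 kcal/mol, misses its barrier at B3LYP-D3(BJ)/def2-TZVP by 1.0 kcal/mol: more than the allowance; taken as it is, the barrier at B3LYP-D3(BJ)/def2-SVP misses that at B3LYP-D3(BJ)/def2-TZVP by 1.0 kcal/mol; this step is itself among the 188 steps counted.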